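What actually changes, atom by atom, when this open chain closes up?

Let us begin with the groups that the drawing places on the reacting atoms: `C[C:9]#[N+:4][N-:5][C:6](c1ccc([N+](=O)[O-])cc1)=[O:2]>>C[c:9]1[n:4][n:5][c:6](-c2ccc([N+](=O)[O-])cc2)[o:2]1`. The step drawn here, read from left to right, is a ring closure of an N-acyl nitrile imine to a 1,3,4-oxadiazole.

Take the reactant from one end of its chain to the other. C9 carries a methyl group and is joined by a triple bond to N4. N4 bears a formal positive charge, and its neighbour N5 bears a formal negative charge; neither nitrogen carries a substituent of its own. N5 is joined by a single bond to C6, the carbonyl carbon. C6 carries the para-nitrophenyl group, attached through a ring carbon, with the nitro group opposite that attachment on the benzene ring. C6 also holds O2 by a double bond, and O2 carries no other group, which leaves it at the far end of the chain, facing C9.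

Now the product. One new bond forms, C9-O2, and it closes a five-membered ring of those same atoms. The formal charges on N4 and N5 are gone. Write the new ring with alternating single and double bonds, and the rest can be read off: C6-O2 drops to a single bond, N5-C6 rises to a double bond, and C9-N4, a triple bond in the reactant, is a double bond in the product.

A barrier is counted from the reactant at its lowest located minimum; no structure was relaxed in a solvent model: each such model acts on the gas-phase geometries as they are; every barrier here is an electronic energy at B3LYP-D3(BJ)/def2-SVP. For this step the calculation gives a barrier of 7.2 kcal/mol in the gas phase and of 8.8 kcal/mol in a conductor-like polarizable continuum model of acetonitrile: the change of medium shifts the barrier by +1.6 kcal/mol. Among the steps counted for the class, 134 in all, a median shift of +1.5 kcal/mol is found, and a span of +0.6 kcal/mol to +1.9 kcal/mol for eight of ten; this step, itself counted, lies within that span. With a further step of the class in view, its barrier in the gas phase plus 1.5 kcal/mol stands for the one in the conductor-like model of acetonitrile; the margin on that is 0.9 kcal/mol, the farthest that the span runs from its median; the margin is on the shift alone, not on how true the continuum model is; more than half of the median shift is margin here (0.9 kcal/mol of 1.5 kcal/mol): the direction carries to a further step, the size much less so. This step's barrier by the rule is 7.2 kcal/mol plus 1.5 kcal/mol, which is 8.7 kcal/mol; the calculation in the conductor-like model of acetonitrile gives 8.8 kcal/mol, so that 0.1 kcal/mol lies between the two, inside the margin; had nothing been added, 1.6 kcal/mol would lie between the two.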